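Notes on one saddle point, for later use. The step as drawn: `C[S:1][O:7][C@H:8](c1ccco1)[C:4]#[CH:2]>>C[S@@:1]([CH:2]=[C:4]=[CH:8]c1ccco1)=[O:7]`. On the left, S1 carries a methyl group and is bonded to O7, and O7 is bonded to C8. C8 holds a hydrogen, a furan ring attached through the ring carbon next to the ring oxygen, and the alkyne carbon C4. C4 is triple-bonded to C2, the terminal carbon with its one hydrogen. On the right, S1 keeps its methyl group, is bonded to C2 and is doubly bonded to O7. C2, C4 and C8 are joined by two double bonds in a row, and C8 still carries the furan ring.

As drawn, from left to right, this step is a [2,3]-sigmatropic rearrangement of a propargylic sulfenate to an allenyl sulfoxide.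

So C2-S1 forms and C8-O7 breaks. C4-C8 rises to a double bond, O7-S1 rises to a double bond, and C2-C4 is drawn triple on the left and double on the right. At the saddle point the reacting atoms S1, O7, C8, C4 and C2 form a ring of five atoms.

The saddle point and the minima on both sides were optimised at B3LYP-D3(BJ)/def2-SVP; every other level below is a single point on those geometries. What I want to pin down: how far does each other level shift the barrier from the value at the geometry's own level, how high is the barrier at each level, and what is the reaction energy at each?

One convention before any numbers: unless something else is named, an energy here is an electronic energy at B3LYP-D3(BJ)/def2-SVP in the gas phase and a barrier is counted from the minimum at the reactant end of the path.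

Take the three levels that share a basis set to begin with. Going from B3LYP-D3(BJ)/def2-SVP to B3LYP/6-31G(d)//B3LYP-D3(BJ)/def2-SVP, in electronic energy in the gas phase, moves the barrier, counted from the minimum at the reactant end of the path, by 0.4 kcal/mol: the two values count as about the same. Second on that basis set, going from B3LYP-D3(BJ)/def2-SVP to B3LYP-D3(BJ)/6-31G(d)//B3LYP-D3(BJ)/def2-SVP, in electronic energy in the gas phase, lowers the barrier, counted from the minimum at the reactant end of the path, by 1.1 kcal/mol. Third on it, going from B3LYP-D3(BJ)/def2-SVP to M06-2X/6-31G(d)//B3LYP-D3(BJ)/def2-SVP, in electronic energy in the gas phase, raises the barrier, counted from the minimum at the reactant end of the path, by 9.7 kcal/mol.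

That leaves the two levels with other basis sets and other functionals. Going from B3LYP-D3(BJ)/def2-SVP to PBE0-D3(BJ)/def2-TZVP//B3LYP-D3(BJ)/def2-SVP, in electronic energy in the gas phase, lowers the barrier, counted from the minimum at the reactant end of the path, by 2.1 kcal/mol. Last of the five, going from B3LYP-D3(BJ)/def2-SVP to ωB97X-D/6-311+G(d,p)//B3LYP-D3(BJ)/def2-SVP, in electronic energy in the gas phase, raises the barrier, counted from the minimum at the reactant end of the path, by 6.4 kcal/mol.

Then the heights themselves, with the geometry's own level in front and the other five in the order above. On the geometries optimised at B3LYP-D3(BJ)/def2-SVP, the saddle point's and those of the minima on both sides, the barrier in electronic energy above the minimum at the reactant end of the path in the gas phase comes to 14.9 kcal/mol at B3LYP-D3(BJ)/def2-SVP, 14.5 kcal/mol at B3LYP/6-31G(d), 13.8 kcal/mol at B3LYP-D3(BJ)/6-31G(d), 24.6 kcal/mol at M06-2X/6-31G(d), 12.8 kcal/mol at PBE0-D3(BJ)/def2-TZVP and 21.3 kcal/mol at ωB97X-D/6-311+G(d,p).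

Now the two ends of the path, and where the product minimum lies relative to the reactant minimum. For the level that the geometries come from, the calculation has a reaction energy of -1.0 kcal/mol at B3LYP-D3(BJ)/def2-SVP in the gas phase, in electronic energy, between the minima at the two ends of the path. The shared basis set carries a reaction energy of -6.0 kcal/mol at B3LYP/6-31G(d)//B3LYP-D3(BJ)/def2-SVP in the gas phase, in electronic energy, between the minima at the two ends of the path and a reaction energy of -4.7 kcal/mol at B3LYP-D3(BJ)/6-31G(d)//B3LYP-D3(BJ)/def2-SVP in the gas phase, in electronic energy, between the minima at the two ends of the path. The third level on it has a reaction energy of 3.3 kcal/mol at M06-2X/6-31G(d)//B3LYP-D3(BJ)/def2-SVP in the gas phase, in electronic energy, between the minima at the two ends of the path. The two remaining levels close the list with a reaction energy of -15.7 kcal/mol at PBE0-D3(BJ)/def2-TZVP//B3LYP-D3(BJ)/def2-SVP in the gas phase, in electronic energy, between the minima at the two ends of the path and a reaction energy of -1.1 kcal/mol at ωB97X-D/6-311+G(d,p)//B3LYP-D3(BJ)/def2-SVP in the gas phase, in electronic energy, between the minima at the two ends of the path.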